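In `C[N+:8](=[CH2:4])[N-:9]C(=O)c1ccccc1.FC[C:6]#[CH:1]>>C[N:8]1[CH2:4][CH:1]=[C:6](CF)[N:9]1C(=O)c1ccccc1`, N8 bears a methyl group and N9 a benzoyl group, attached through its carbonyl carbon; C4 is a methylene end with two hydrogens, C1 is the terminal alkyne carbon with one hydrogen, and C6 bears a fluoromethyl group. The step drawn here, read from left to right, is a 1,3-dipolar cycloaddition of an azomethine imine to an alkyne.

The azomethine imine `[CH2:4]=[N+:8](C)[N-:9]C(=O)c1ccccc1` is an overall neutral molecule built on the chain C4, N8, N9: C4 is double-bonded to N8, which carries a formal positive charge, and N8 is single-bonded to N9, which carries a formal negative charge. The alkyne `[CH:1]#[C:6]CF` has its triple bond between C1 and C6. The product `C[N:8]1[CH2:4][CH:1]=[C:6](CF)[N:9]1C(=O)c1ccccc1` holds a five-membered ring with two adjacent nitrogen atoms and one carbon-carbon double bond, and it is drawn with no formal charges. Two bonds form. C4-C1 joins the methylene end to the terminal alkyne carbon, and N9-C6 joins the benzoyl-bearing nitrogen to the carbon with the fluoromethyl group. The ring runs through N8, C4, C1, C6 and N9, and the existing bond from N9 to N8 closes the circuit. C4-N8 drops to a single bond, and C4 is a ring methylene between N8 and C1. C1-C6, a triple bond in the alkyne, is the double bond of the ring. In the product, C6 has C1, N9 and the fluoromethyl carbon as its neighbours, and N9 has N8, C6 and the carbonyl carbon.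

The energies are electronic, in the gas phase; one set of geometries, optimised at B3LYP-D3(BJ)/def2-SVP, serves both levels; by reaction energy is meant the difference between the separate, relaxed molecules of the two sides. At B3LYP-D3(BJ)/def2-SVP this step's reaction energy is -64.7 kcal/mol; at B3LYP-D3(BJ)/def2-TZVP it is -55.8 kcal/mol: a shift of +8.9 kcal/mol. For this class (448 counted steps), the shift has a median of +9.2 kcal/mol, eight of ten from +8.2 kcal/mol to +10.2 kcal/mol; among those counted, this step lies inside that span. Given a further step of the class, its reaction energy at B3LYP-D3(BJ)/def2-SVP plus 9.2 kcal/mol stands for the one at B3LYP-D3(BJ)/def2-TZVP, give or take 1.0 kcal/mol, as far as that span reaches from the median; such a margin covers the move from one level to the other and says nothing of the error left at the second. On this step: -64.7 kcal/mol plus 9.2 kcal/mol gives -55.5 kcal/mol; the calculation at B3LYP-D3(BJ)/def2-TZVP has -55.8 kcal/mol; the two values lie 0.3 kcal/mol apart, inside the margin; if the 9.2 kcal/mol is left out, the gap comes to 8.9 kcal/mol.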